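On seeing the structures, the forecaster thought of a shift of the cyano group from one carbon to another, with a third carbon as the bridge. The reaction is `N#[C:7][C@@H:8](O)[CH:1]=[C:5]=O>>N#[C:7][C:5](=O)/[CH:1]=[CH:8]\O`. In the reactant `N#[C:7][C@@H:8](O)[CH:1]=[C:5]=O` the cyano carbon C7 is bonded to C8, which also carries the hydroxyl group, and C8 is bonded to C1, the carbon next to the ketene carbon C5. In the product `N#[C:7][C:5](=O)/[CH:1]=[CH:8]\O` C7 is bonded to C5. Between the two pictures C8-C7 breaks and C5-C7 forms. C5-C1 drops to a single bond, and C8-C1 rises to a double bond. The four atoms C7, C8, C1 and C5 make up the ring of the transition state.

The forecaster pictured a transition state in which C7 would bridge C8 and C5, with both bonds partial. It reasoned that the hydroxyl oxygen and the nitrile pi system should stabilise positive character developing on C8, but it was mistaken about the nitrile, which is an electron acceptor. The forecaster argued that a shift of a sigma-bound group over three carbons would suffer from poor orbital overlap, so that a barrier should remain even though it expected the product to be the more stable side. It thought that the electrophilic ketene carbon and the push from the hydroxyl group should keep that barrier from going much higher than its estimate. On the geometry, the forecaster expected both partial bonds to be long and alike. It reasoned that the breaking bond should be the shorter of the two, since the ketene carbon would be attacked from a distance while the old bond would only have begun to give way. The forecaster judged that the old bond would need to stretch considerably before the bridging arrangement could be reached, and it weighed this against the expected release of energy in placing the transition state.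

The geometry comes first. At the saddle point the calculation gives lengths of 2.14 Å for C8-C7 and 2.18 Å for C5-C7 at the transition state. How much bonding remains at these distances is a question of bond orders, and a convention is needed: bond orders are Wiberg bond orders in the IAO basis and charges are IAO charges, at B3LYP-D3(BJ)/def2-SVP on the data set's geometries. The calculation gives a C8-C7 bond order of 0.34 at the transition state and a C5-C7 bond order of 0.29. For the two bonds of the carbon bridge it gives a C5-C1 bond order of 1.46 and a C8-C1 bond order of 1.21. On how far each of the bonds to C7 has come: C8-C7 stands at 67% of its change in bond order, and C5-C7 stands at 28% of its change in bond order. As an average, the two forming and breaking bonds have made 48% of their change in bond order on average. The charges show how the migrating carbon and its two partners stand to each other: the calculation gives a charge of -0.20 e on C7, a charge of 0.45 e on C5 and a charge of 0.23 e on C8.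

The energies need their convention too: the level is B3LYP-D3/TZVP in the gas phase and the energies are given in electronic energy, unless something else is named; a barrier is counted from the reactant as the data set optimised it on its own. The RGD1 data set gives the energies, at B3LYP-D3/TZVP; ours, on the set's geometries, are the bond orders and charges, at B3LYP-D3(BJ)/def2-SVP; the set assigned the saddle point to this reaction with a trained classifier, and it reports no path followed from it at a DFT level. The data set lists this step in the opposite direction: the side told here as the reactant is the one that it lists as the product, and the barrier told here is counted from the data set's own energies of the saddle point and of that side. For the height of the saddle point the calculation gives a 46.3 kcal/mol barrier in electronic energy at B3LYP-D3/TZVP in the gas phase (above the reactant as the data set optimised it on its own). Between the two sides it gives a reaction energy of -18.5 kcal/mol in electronic energy at B3LYP-D3/TZVP in the gas phase (between the molecules of the two sides, each as the data set optimised it on its own). The way back has a 64.8 kcal/mol reverse barrier in electronic energy at B3LYP-D3/TZVP in the gas phase (above the product as the data set optimised it on its own).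

The verdicts can now be taken item by item. On the breaking bond: the blind forecast of 2.02 Å for C8-C7 at the transition state was 0.12 Å too short, which counts as a hit. On the forming bond: the forecast of 2.20 Å for C5-C7 was 0.02 Å too long, which counts as a hit. On the position of the saddle point: the blind forecast that the transition state would be central holds: the transition state is central. On the barrier: the blind forecast of 32.0 kcal/mol for the barrier in electronic energy at B3LYP-D3/TZVP in the gas phase (above the reactant as the data set optimised it on its own) was 14.3 kcal/mol too low.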